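`O=C(C(F)(F)F)/[CH:8]=[S+:2]/[O-:4].COC(=O)OC[C:3]#[CH:5]`

The ring where the bonds change holds five atoms, C8, S2, O4, C3 and C5, and the step as drawn is `O=C(C(F)(F)F)/[CH:8]=[S+:2]/[O-:4].COC(=O)OC[C:3]#[CH:5]>>COC(=O)OC[C:3]1=[CH:5][C@H:8](C(=O)C(F)(F)F)[S:2][O:4]1`. The step drawn here, read from left to right, is a 1,3-dipolar cycloaddition of a sulfine (a thiocarbonyl oxide) to an alkyne. This sulfine has two forms, and this step starts from the one with the larger group on carbon across from the oxygen; its barrier and reaction energy count from that form alone. Partner A is `O=C(/[CH:8]=[S+:2]/[O-:4])C(F)(F)F`, which bears S2, O4 and C8, and partner B is `[CH:5]#[C:3]COC(=O)OC`, which bears C3 and C5.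

Reading the drawing: C8 carries one hydrogen and the carbonyl group with its trifluoromethyl group, and it is double-bonded to S2, which bears the formal plus charge. O4 on sulfur bears the formal minus charge. On the alkyne, C5 is the terminal carbon with its hydrogen, and C3 carries the methylene linked to the carbonate group. Two bonds form, C8-C5 and O4-C3. C8-S2 drops to a single bond, and the triple bond C5-C3 ends up as the ring's double bond. Open questions: how long are the new bonds at the saddle point, how far has each come, which partner hands over electrons, and what does it all cost?

Geometry: the optimised saddle point has C8-C5 at 2.16 Å and O4-C3 at 2.17 Å at the transition state, with a single imaginary frequency of 441i cm-1. For scale, the product has a C8-C5 distance of 1.52 Å at the product end of the path and an O4-C3 distance of 1.35 Å.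

The bond orders are of Wiberg's kind, in the IAO basis and the charges are IAO charges, at B3LYP-D3(BJ)/def2-SVP. In those terms the transition state has C8-C5 with a bond order of 0.37 at the transition state and O4-C3 with a bond order of 0.29. The other bonds of the ring stand at C8-S2 with a bond order of 1.27, C5-C3 with a bond order of 2.45 and S2-O4 with a bond order of 1.20. C8-C5 has made 37% of its change in bond order, and O4-C3 has made 27% of its change in bond order. On average the two forming bonds stand at 32% of their change in bond order, and this is an early transition state. The path has a single stage, with a synchronicity of 0.84 at the transition state.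

Now the electrons. Partner B has given up 0.10 e of charge at the transition state, and partner A has taken up 0.10 e of charge at the transition state. On the orbital side, the gap from the HOMO of partner A to the LUMO of partner B at B3LYP-D3(BJ)/def2-SVP, 8.5 eV, is larger than the gap from the HOMO of partner B to the LUMO of partner A at B3LYP-D3(BJ)/def2-SVP, 3.6 eV.

How high is the step? The level is ωB97M-V/def2-TZVP//B3LYP-D3(BJ)/def2-SVP in the gas phase, the energies are given in electronic energy and a barrier is counted from the separated molecules, unless something else is named. The calculation arrives at a barrier that comes to 19.5 kcal/mol above the separated molecules, in electronic energy at ωB97M-V/def2-TZVP//B3LYP-D3(BJ)/def2-SVP in the gas phase.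

And the price of bending each partner into shape? The 12.7 kcal/mol of electronic energy to distort partner A, the 9.2 kcal/mol of electronic energy to distort partner B and the electronic interaction energy of -13.6 kcal/mol between them add up to the barrier of 8.3 kcal/mol in electronic energy above the separated molecules at B3LYP-D3(BJ)/def2-SVP in the gas phase.

Where does the step end? The closed ring comes with a reaction energy of -55.3 kcal/mol between the separate, relaxed molecules of the two sides, in electronic energy at ωB97M-V/def2-TZVP//B3LYP-D3(BJ)/def2-SVP in the gas phase.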